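Which bonds have to be made and broken in `Br[c:9]1o[cH:6][cH:7][cH:2]1.C=C[CH:5]=[O:4]>>C=C[C@H:5]1[C@H:6]2O[C@:9](Br)([CH:2]=[CH:7]2)[O:4]1`, and what is each molecule on the two sides?

Two bonds form, C6-C5 and C9-O4, and no atom leaves its partner.

As drawn, from left to right, this step is a hetero-Diels-Alder reaction of a diene with a heterodienophile.

The diene is `Br[c:9]1[cH:2][cH:7][cH:6]o1`, a furan with bromine on C9. Its ring of five atoms holds the ring oxygen, C9, C2, C7 and C6, and the diene runs from C9 through C2 and C7 to C6, with the ring oxygen joined to both ends. C6 carries a hydrogen. The heterodienophile is `C=C[CH:5]=[O:4]`, propenal, whose carbonyl group is C5-O4; C5 carries a hydrogen and the vinyl group. C5-O4 drops to a single bond. C6-C7 and C2-C9 each drop to a single bond, and C7-C2 rises to a double bond. The product `C=C[C@@H:5]1[O:4][C@@:9]2(Br)[CH:2]=[CH:7][C@@H:6]1O2` is one bicyclic molecule with C6 and C9 as its bridgeheads, joined by three bridges: the ring oxygen alone, the pair C7 and C2, and the pair C5 and O4. C9 now bears bromine and two oxygens, the ring oxygen and O4. C5, C6 and C9 are stereocentres as drawn.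

The energies are electronic, in the gas phase; reaction energies are differences between the separate, relaxed molecules of the two sides; one set of geometries, optimised at B3LYP-D3(BJ)/def2-SVP, serves both levels. At B3LYP-D3(BJ)/def2-SVP this step's reaction energy is 8.2 kcal/mol; at B3LYP-D3(BJ)/def2-TZVP it is 12.3 kcal/mol: a shift of +4.1 kcal/mol. Over 648 counted steps of this class, the shift has a median of +6.6 kcal/mol, eight of ten from +4.2 kcal/mol to +7.8 kcal/mol; among those counted, this step lies under that span. For a further step in this class, add 6.6 kcal/mol to its reaction energy at B3LYP-D3(BJ)/def2-SVP to estimate the one at B3LYP-D3(BJ)/def2-TZVP, usually to within 2.4 kcal/mol, as far as that span reaches from the median; it is the shift's spread that the margin measures: how near either level comes to the true value is another matter. Applied to this step, the rule turns 8.2 kcal/mol into 14.8 kcal/mol (plus 6.6 kcal/mol); the value computed at B3LYP-D3(BJ)/def2-TZVP is 12.3 kcal/mol; 2.5 kcal/mol apart, outside the margin.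

How often such an estimate holds was counted on some computed cases of the class; for further cases it may hold less often.

On the same geometries the more reliable ωB97M-V/def2-TZVP gives this step a reaction energy of +2.6 kcal/mol.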